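`[CH:8]#[N+:9][CH2-:3].CO[C:2](C)=[CH2:6]>>CO[C@@:2]1(C)[CH2:3][N:9]=[CH:8][CH2:6]1` and `[CH:8]#[N+:9][CH2-:3].C[C:2](C=O)=[CH2:6]>>C[C@:2]1(C=O)[CH2:3][N:9]=[CH:8][CH2:6]1`

The pair shown is made of two reactions of a single class: each time, from left to right as drawn, a 1,3-dipolar cycloaddition of a nitrile ylide to an alkene.

The single change: the methoxy group on C2 of the methoxy member is a formyl group in the formyl member. Left-hand side of each reaction: the nitrile ylide, with its chain C8, N9, C3, and an alkene, C6 double-bonded to C2, where C2 also carries a methyl group and the varied group. Right-hand side: one molecule, a five-membered ring of C2, C3, N9, C8 and C6. The bond changes are the same in both members. Two bonds form, C8-C6 and C3-C2. C6-C2 drops to a single bond, and the carbon-nitrogen triple bond of the ylide is a carbon-nitrogen double bond in the ring. The formal charges on N9 and C3 are gone. The varied group sits directly on C2, an atom whose bonds change, on both sides: on an alkene carbon at the left, on a ring carbon at the right.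

Structures are not part of the comparison: reactants and products are those of B3LYP-D3(BJ)/def2-SVP, and so are the harmonic frequencies; lower means further towards the negative; at 1.0 kcal/mol or less apart, two reaction energies are too close to call; the level B3LYP-D3(BJ)/def2-SVP and the gas phase are common to the four reaction energies; right-hand side less left-hand side, taken between the separate, relaxed molecules of the two sides: that is either member's reaction energy; the conditions behind a free energy are an ideal gas at 1 atm for each molecule, and 298.15 K; two molecules end as one in both reactions: translation and rotation are given up for vibration, a loss of entropy that the free energy counts and the electronic energy does not.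

The reaction energies in electronic energy are -63.6 kcal/mol (the methoxy member) and -65.7 kcal/mol (the formyl member); the formyl member's reaction energy is the lower of the two, by 2.1 kcal/mol.

The methoxy member's reaction energy in free energy amounts to -44.5 kcal/mol, the formyl member's to -46.9 kcal/mol; the difference comes to 2.4 kcal/mol, and the lower value belongs to the formyl member.

The difference, the formyl member's reaction energy less the methoxy member's, is what a formal exchange would cost or give: the formyl member's reaction forwards together with the methoxy member's backwards.

As the kind of energy changes, the methoxy member's reaction energy shifts by +19.1 kcal/mol, the formyl member's by +18.8 kcal/mol; that takes the difference from -2.1 kcal/mol to -2.4 kcal/mol: a change of 0.3 kcal/mol.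

In this class, where 328 pairs of 315 reactions are counted, the median sizes are 19.5 kcal/mol for the shift of a reaction energy and 0.5 kcal/mol for the change of a difference; in eight pairs out of ten the change stays at 0.9 kcal/mol or less; 225 pairs can be ranked in electronic energy, and in free energy the ranking is unchanged in 198, reversed in none and lost, as too close, in 27; the pairs counted for the class include this pair.

If a further pair from the class is to be judged, carry the difference in electronic energy over unchanged; eight times out of ten the difference in free energy lies within 0.9 kcal/mol of that; the lower member stays the lower in 198 of 225 pairs that can be ranked; single reaction energies are shifted at least twice as much, 19.5 kcal/mol against 0.5 kcal/mol in the median; the 0.9 kcal/mol reflects how the differences scatter, not how accurate the harmonic treatment is.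

Held against that rule, this pair's difference changes by 0.3 kcal/mol, within the rule's 0.9 kcal/mol; the formyl member stays the lower member, in electronic energy and in free energy.

How often such an estimate holds was counted on some computed cases of the class; for further cases it may hold less often.

The electronic reaction energies are better taken from ωB97M-V/def2-TZVP, which on the same geometries gives -70.4 kcal/mol for the methoxy member and -72.7 kcal/mol for the formyl member.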